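`CC[C@@H:5](C(F)(F)F)[C:9](=O)[CH:7]=[N+:6]=[N-:3]`

C5-C7 has to form, and C5-C9 and C7-N6 have to break: `CC[C@@H:5](C(F)(F)F)[C:9](=O)[CH:7]=[N+:6]=[N-:3]>>CC[C@@H:5](C(F)(F)F)[CH:7]=[C:9]=O.[N:6]#[N:3]`.

The step drawn here, read from left to right, is a Wolff rearrangement.

As a synthetic chemist I count atoms to begin with: one molecule goes in, two come out, and every atom on the left reappears on the right. On the left stands a diazo ketone, `CC[C@@H:5](C(F)(F)F)[C:9](=O)[CH:7]=[N+:6]=[N-:3]`. C5 is a saturated carbon bearing one hydrogen, an ethyl group, a trifluoromethyl group and the carbonyl carbon C9. C9 carries its oxygen through a double bond and is joined by a single bond to C7. C7 bears one hydrogen and the diazo unit, drawn with a double bond to N6 and a further double bond from N6 to N3, with the plus charge on N6 and the minus charge on N3. The molecule as a whole is neutral. On the right stand the ketene `CC[C@H](C=C=O)C(F)(F)F` and dinitrogen, `[N:6]#[N:3]`, which is made of N6 and N3.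

Now the bookkeeping, bond by bond. The C7-N6 bond breaks, and the two nitrogens leave as one molecule, with N6-N3 rising to a triple bond. The C5-C9 bond breaks and the new C5-C7 bond forms in the same step: C5, with its groups, moves from the carbonyl carbon across to the neighbouring carbon. C9-C7 rises to a double bond, and C9 keeps its oxygen, which gives the ketene its chain of C7, C9 and oxygen.

What sits at the reacting atoms? The carbon that moves, C5, is a stereocentre. It bears the trifluoromethyl group directly, which places three fluorines one carbon away from it, and it bears the ethyl group as well. Its handedness is drawn the same on both sides, with C7 taking the place of C9. C7 bears one hydrogen on both sides of the arrow. C9 has two carbon neighbours and its oxygen on the left, and C7 and its oxygen on the right. The trifluoromethyl and ethyl groups ride along with C5, and their own bonds stay as drawn.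

Energies are electronic, at B3LYP-D3(BJ)/def2-SVP in the gas phase, counted from the minimum at the reactant end of the path; how far a bond has come means the share made of its change in Wiberg bond order between the path's two ends. 44.3 kcal/mol up to the saddle point, -24.7 kcal/mol from end to end of the path. The saddle point has C5-C7 at 2.21 Å (bond order 0.19), C5-C9 at 1.62 Å (bond order 0.75) and C7-N6 at 2.23 Å (bond order 0.19). 41%: so far, on the mean, the three forming and breaking bonds have come at the saddle point; over 90 steps of the class, computed alike, the median is 40%, and the middle eight tenths run from 39% to 41%: this step lies at the upper edge of that span. Up to a reaction energy of -23.2 kcal/mol, their median, these steps make up the more downhill half, with saddle points at a median of 40%; the other half at 40%: in this class the two halves do not part clearly; this step is of the more downhill half. Three classes, computed alike and ordered by their median reaction energies, each with that median and, behind it, the median of how far the bonds have come at its saddle points: a 1,3-dipolar cycloaddition of a nitrile sulfide to an alkyne, 205 steps: -75.4 kcal/mol, 18%; this step's class, 90 steps: -23.2 kcal/mol, 40%; a cheletropic loss of carbon monoxide from a cyclic ketone to a diene, 333 steps: +28.4 kcal/mol, 58%. With the geometries unchanged, a better level, ωB97M-V/def2-TZVP, gives this step a barrier of 34.0 kcal/mol and a reaction energy of -35.9 kcal/mol. At ωB97M-V/def2-TZVP the median reaction energy for this step's class would be about -33 kcal/mol in place of -23.2 kcal/mol. At ωB97M-V/def2-TZVP the median reaction energy for the 1,3-dipolar cycloaddition of a nitrile sulfide to an alkyne would be about -83 kcal/mol in place of -75.4 kcal/mol.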